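`CC(C)(C)/[CH:5]=[CH:2]/[CH2:7][SiH2:8]C>>CC(C)(C)[C@@H:5]([SiH2:8]C)[CH:2]=[CH2:7]`

`C[SiH2:8][CH2:7]/[CH:2]=[CH:5]/c1ccc(F)cc1>>C[SiH2:8][C@H:5](c1ccc(F)cc1)[CH:2]=[CH2:7]`

The two reactions drawn here belong to one class: read from left to right, each is a 1,3-silyl shift of an allylsilane.

The tert-butyl member and the 4-fluorophenyl member share one reacting skeleton. Each reactant has a silicon atom, Si8, that carries one methyl group and two hydrogens and is joined to the methylene carbon C7. C7 is bonded to C2, and a double bond joins C2 to C5; C2 and C5 each carry one hydrogen. In both reactions Si8-C5 forms and Si8-C7 breaks in the same step, so the silicon ends up on the opposite end of the three-carbon chain. C2-C5 drops to a single bond, and C7-C2 rises to a double bond. The members differ in one group, the substituent on C5: a tert-butyl group in the tert-butyl member, and a phenyl ring with fluorine para to its point of attachment in the 4-fluorophenyl member. This group stands directly on a reacting atom: C5 is one end of the new Si8-C5 bond. Each product has a terminal vinyl group, made up of C2 and C7, on C5. C5 also bears the methylsilyl group, one hydrogen and the varied group, and these four different substituents make it a stereocentre.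

No structure is optimised anew in the solvent model: the geometries are the gas-phase ones; all barriers here are electronic energies from one level, B3LYP-D3(BJ)/def2-SVP; which barrier is the lower is said only for gaps over 1.0 kcal/mol; either member's barrier starts from the reactant at its lowest located minimum.

The tert-butyl member's barrier stands at 51.5 kcal/mol and the 4-fluorophenyl member's at 47.9 kcal/mol in the gas phase; between the two lies a gap of 3.6 kcal/mol, the 4-fluorophenyl member being the lower.

The barriers in a conductor-like polarizable continuum model of toluene are 51.3 kcal/mol for the tert-butyl member and 47.3 kcal/mol for the 4-fluorophenyl member: the 4-fluorophenyl member has the lower barrier, by 4.0 kcal/mol.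

Between the gas phase and the conductor-like model of toluene the two barriers move by -0.2 kcal/mol (the tert-butyl member) and -0.6 kcal/mol (the 4-fluorophenyl member); the gap between the two, counted as the 4-fluorophenyl member's barrier less the tert-butyl member's, changes from -3.6 kcal/mol to -4.0 kcal/mol, by 0.4 kcal/mol.

Across 257 counted pairs of 198 reactions in this class, barriers move by 0.6 kcal/mol in the median, gaps by 0.2 kcal/mol, each taken without its sign; in eight of ten pairs the gap moves by 0.5 kcal/mol at most; among the 166 pairs with a called gap in the gas phase the order is the same in the conductor-like model of toluene for 162, the other way round for none and too close to call for 4; the count takes in this pair too.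

Turning to a further pair of the class, the gap in the gas phase carries over to the conductor-like model of toluene as it is, within 0.5 kcal/mol in eight cases of ten; against a gap's 0.2 kcal/mol, a barrier's own median move is 0.6 kcal/mol: twice as much or more; what is counted is what the change of medium does to a pair's gap, not the error of the continuum model.

Worked on this pair: a move of 0.4 kcal/mol, within the allowance of 0.5 kcal/mol; and the order stands: the lower barrier is the 4-fluorophenyl member's in the gas phase and in the conductor-like model of toluene.

How often such an estimate holds was counted on some computed cases of the class; for further cases it may hold less often.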